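`C/[N+:8]([CH2-:4])=[CH:2]\C#N.C/[CH:9]=[CH:6]/[N+](=O)[O-]`

Let us put the bonds on the board, by label. C2-C6 forms and C4-C9 forms; those are the two new carbon-carbon bonds. The partners are `C/[N+:8]([CH2-:4])=[CH:2]\C#N` and `C/[CH:9]=[CH:6]/[N+](=O)[O-]`, and what we want to reach is `C[N:8]1[CH2:4][C@@H:9](C)[C@H:6]([N+](=O)[O-])[C@@H:2]1C#N`.

Now we read the drawing. In the charged partner, N8 carries a methyl group and the formal positive charge, and it stands between two carbon ends. C4 is a methylene end with the formal negative charge. C2 bears one hydrogen and the cyano group. In the alkene, C9 carries the methyl group and C6 carries the nitro group. C4 pairs with C9, and C2 pairs with C6, so a ring closes. The product ring has five members: N8, C4, C9, C6 and C2. The double bonds C6-C9 and C2-N8 each drop to a single bond in the drawn product. The shape of the transition state in the calculation is endo.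

What is open? Where on the path does the transition state lie? How high is it? And do the two new bonds change side by side, or one and then the other?

We need two conventions on the board, and then we walk. On the bonds, by bond order is meant the Wiberg bond order in the IAO basis. On the energies, what follows is electronic energy at B3LYP-D3(BJ)/def2-SVP in the gas phase wherever nothing else is named, with each barrier counted from the complex of the two partners.

We start at the reactant end and look at the two gaps that have to close, the one from the methylene end to the methyl-bearing alkene carbon and the one from the cyano-bearing carbon to the nitro-bearing carbon. In the computed path, at 2% of the stretch of the path in which the bonds change the electronic energy at B3LYP-D3(BJ)/def2-SVP in the gas phase is 0.9 kcal/mol above the complex of the two partners, with C2-C6 at 2.82 Å (bond order 0.07), C4-C9 at 2.65 Å (0.12).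

The next thing to look for is the top of the profile. According to the calculation, the transition state lies at 26% of the stretch of the path in which the bonds change. The climb comes out as a 2.2 kcal/mol barrier in electronic energy above the complex of the two partners at B3LYP-D3(BJ)/def2-SVP in the gas phase. On the same geometries, a second level of theory yields a 3.9 kcal/mol barrier in electronic energy above the complex of the two partners at ωB97M-V/def2-TZVP//B3LYP-D3(BJ)/def2-SVP in the gas phase.

Beyond the top we keep our eyes on the same two carbon-carbon contacts and ask where each reaches the midpoint of its change. For the bond at the methylene end, C4-C9 is half changed at 39% of the stretch of the path in which the bonds change. For the bond between the two carbons that bear the cyano and nitro groups, C2-C6 is half changed at 67% of that stretch.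

Then we go on to the product end, where the five-membered ring is to be read off the lengths and bond orders. Here at 99% of the stretch of the path in which the bonds change the electronic energy at B3LYP-D3(BJ)/def2-SVP in the gas phase is 32.0 kcal/mol below the complex of the two partners, with C2-C6 at 1.73 Å (bond order 0.84), C4-C9 at 1.57 Å (0.95).

That leaves the question of sequence, and the computed path settles it: along the path C2-C6 lags behind C4-C9.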